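From `CO[c:8]1[cH:6][cH:4]o[cH:9]1.CC[CH:7]=[O:1]>>CC[C@H:7]1[C@@H:9]2O[C@@H:4]([CH:6]=[C:8]2OC)[O:1]1`, the bonds to make are C9-C7 and C4-O1, and none breaks outright; the rest is changes of bond order. The step drawn here, read from left to right, is a hetero-Diels-Alder reaction of a diene with a heterodienophile.

The left-hand molecule is a furan. Its ring runs through C4, C6, C8, C9 and the ring oxygen, and that oxygen is bonded to both C4 and C9. C4, C6 and C9 each carry one hydrogen; C8 carries the methoxy group. The diene runs C9, C8, C6, C4, so its two ends are C9 and C4, and the methoxy group stands on an inner carbon of the diene. C9 is one bond from the methoxy-bearing carbon, C4 two bonds from it.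

The right-hand molecule is propanal. Its carbonyl, C7 to O1, supplies the two atoms of the heterodienophile. C7 carries an ethyl group and a hydrogen; O1 carries nothing else.

The pairing is carbon to carbon at one end and carbon to oxygen at the other: C9 bonds to the carbonyl carbon C7, and C4 bonds to the carbonyl oxygen O1. In the furan, C9-C8 drops to a single bond and C6-C4 drops to a single bond, while C8-C6 rises to a double bond. C7-O1 drops to a single bond. At the saddle point the reacting atoms form a ring of six atoms, and the transition state is endo.

New in the product is a six-membered ring of C4, C6, C8, C9, C7 and O1, bridged across C4 and C9 by the old furan oxygen. C4 now bears two oxygens, and the methoxy group stands on the new double bond. C4, C9 and C7 are stereocentres as drawn.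

The geometries come from B3LYP-D3(BJ)/def2-SVP; the barriers, electronic energies in the gas phase, count from the separated molecules. This step's barrier reads 21.7 kcal/mol at M06-2X/def2-TZVP and 20.7 kcal/mol at ωB97M-V/def2-TZVP, a move by -1.0 kcal/mol. Eight of ten of the 638 steps of its class computed alike show a move between -1.2 kcal/mol and +0.8 kcal/mol, with a median of -0.2 kcal/mol: this step lies inside that span. The class's median move, -0.2 kcal/mol, is small: what counts on a next step of this class computed alike is the allowance: the barrier at M06-2X/def2-TZVP with the median added came within 1.0 kcal/mol of the barrier at ωB97M-V/def2-TZVP in eight of ten or more of these steps. Held against this step: the sum, 21.5 kcal/mol, lies 0.8 kcal/mol from the barrier at ωB97M-V/def2-TZVP, 20.7 kcal/mol: inside the allowance.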